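The groups at the reacting atoms can be read off the drawing: `C/[N+:3]([CH2-:6])=[CH:7]/c1ccc([N+](=O)[O-])cc1.[CH:8]#[CH:5]>>C[N:3]1[CH2:6][CH:5]=[CH:8][C@@H:7]1c1ccc([N+](=O)[O-])cc1`. The step drawn here, read from left to right, is a 1,3-dipolar cycloaddition of an azomethine ylide to an alkyne. On the left stands the ylide, a chain of three atoms: C6, N3 and C7. C6 is a methylene end with a formal negative charge. N3 carries the formal positive charge and a methyl group, and is drawn double-bonded to C7. C7 bears one hydrogen and a phenyl ring with a nitro group in the para position. The second molecule is ethyne, the parent alkyne: C8 and C5 are joined by a triple bond, each carries one hydrogen, and neither carries a substituent. The product is a single molecule with a five-membered ring. The ring holds one nitrogen and four carbons, in the sequence N3, C6, C5, C8, C7 and back to N3. Two bonds are new: C7-C8 joins the aryl-bearing carbon of the ylide to one alkyne carbon, and C6-C5 joins the methylene end to the other. C8-C5, triple in ethyne, is a double bond inside the ring. The double bond at N3 is gone: N3 now carries three single bonds, to the methyl carbon, to C6 and to C7, and the formal charges at N3 and C6 are gone as well. C7 has become a stereocentre, drawn as one enantiomer, with hydrogen, the nitrophenyl ring, N3 and C8 as its four substituents. Reaction energies are differences between the separate, relaxed molecules of the two sides; the energies are electronic, in the gas phase; one set of geometries, optimised at B3LYP-D3(BJ)/def2-SVP, serves both levels. For this step the calculation gives a reaction energy of -73.7 kcal/mol at B3LYP/def2-SVP and of -79.2 kcal/mol at B3LYP-D3(BJ)/def2-SVP; the shift is -5.5 kcal/mol. Among the 482 steps counted for this class, the same change of level shifts the reaction energy by -7.4 kcal/mol in the median, by -9.2 kcal/mol to -6.0 kcal/mol in eight of ten; this step, one of those counted, lies over that span. For a further step in this class, take 7.4 kcal/mol off the value at B3LYP/def2-SVP, and the result estimates its reaction energy at B3LYP-D3(BJ)/def2-SVP, usually to within 1.8 kcal/mol, that span's farthest reach from its median; what the margin covers is the shift's spread among the counted steps, not the error of either level. On this step: -73.7 kcal/mol less 7.4 kcal/mol gives -81.1 kcal/mol, against -79.2 kcal/mol at B3LYP-D3(BJ)/def2-SVP; the difference, 1.9 kcal/mol, is outside the margin.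

How often such an estimate holds was counted on some computed cases of the class; for further cases it may hold less often.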